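`c1c(Cc2cc(c(cc2O)Cc2cc(O)ccc2O)O)c(OC[CH:5]=[CH2:3])[c:8]c(c1O)COC`

How high is the barrier when the aryl radical carbon C8 bonds to C3, the methylene carbon of the allyl group? I write the step down as drawn: `c1c(Cc2cc(c(cc2O)Cc2cc(O)ccc2O)O)c(OC[CH:5]=[CH2:3])[c:8]c(c1O)COC>>c1cc(O)c(cc1O)Cc1c(cc(Cc2c3OC[CH:5][CH2:3][c:8]3c(c(O)c2)COC)c(O)c1)O`. As drawn, the step is a closure of a six-membered ring by an aryl radical onto an allyl group. Now I read the structures. C8 has two ring neighbours. One bears the oxygen of the allyl group. The other bears the methoxymethyl group. The remaining substituents on this ring are a hydroxyl group and the bridging methylene to the next ring. I follow the atoms from the oxygen outward: a methylene carbon, then C5, then C3. The drawn double bond lies between C5 and C3. I list the changes. One bond forms, C3-C8. None breaks as drawn. C3-C5 drops to a single bond. In the product the unpaired electron sits on C5, and the oxygen belongs to the new ring. Two questions come next. How long is the forming bond at the saddle point? And what does the double bond look like there? I begin with the reactant, which has C3-C5 measuring 1.32 Å at the start of the path. The calculation returns C3-C8 of length 2.36 Å at the saddle point and C3-C5 at 1.34 Å in the transition structure. For comparison I note C3-C8 of length 1.51 Å in the path's last minimum and C3-C5 at 1.48 Å at the end of the path. Now I turn to the energy. For what comes next, values are gas-phase electronic energy, measured from the minimum on the reactant side. A neural network potential named OrbMol v2 gave both geometries and energies. So how high is it? The step has a barrier that comes to 6.6 kcal/mol. Where does the step finish? I write down a -38.8 kcal/mol reaction energy from start to end of the path. The barrier is that of a single initial conformer. The potential approximates ωB97M-V in def2-TZVPD.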